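`C=[CH:5][N:3](O)[C:9](C)=[O:7]`

The atoms at which the bonds change, C5, N3, C9 and O7, close a ring of four at the transition state. In the reactant `C=[CH:5][N:3](O)[C:9](C)=[O:7]` the vinyl carbon C5 is bonded to N3, which also carries a hydroxyl group and the acetyl carbon C9; O7 is the carbonyl oxygen on C9. In the product `C=[CH:5][O:7]/[C:9](C)=[N:3]/O` the vinyl group stands on O7, and N3 keeps its hydroxyl group. Reading one drawing against the other, C5-N3 breaks and C5-O7 forms. Within the acetyl unit, C9-O7 drops to a single bond and C9-N3 rises to a double bond. The vinyl group thus passes from nitrogen to oxygen across the carbon that joins the two.

The drawings leave several matters open. How do the lengths of the two bonds at C5 stand at successive points of the path? Where along the path does the transition state lie? Does the change take place in one stage or in several? How high is the barrier?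

Two conventions are needed for what follows. On the electronic quantities, bond orders are Wiberg bond orders in the IAO basis and charges are IAO charges. On the energies, barriers are counted from the minimum at the reactant end of the path; unless something else is named they are given in electronic energy, in the gas phase, at B3LYP-D3(BJ)/def2-SVP.

The place to look is C5 and its two partners, the nitrogen it leaves and the oxygen it joins. In the calculation, at 27% of the stretch of the path in which the bonds change the electronic energy at B3LYP-D3(BJ)/def2-SVP in the gas phase is 36.8 kcal/mol above the minimum at the reactant end of the path, with C5-O7 at 2.16 Å (bond order 0.08), C5-N3 at 1.58 Å (0.89).

The next matter is the position of the saddle point, and here the transition state lies at 59% of the stretch of the path in which the bonds change. Regarding its character, judged by how far the bond changes have come, the transition state is central. The geometry at that place again concerns the two contacts of C5: at 59% of the stretch of the path in which the bonds change the electronic energy at B3LYP-D3(BJ)/def2-SVP in the gas phase is 64.9 kcal/mol above the minimum at the reactant end of the path, with C5-O7 at 1.81 Å (bond order 0.50), C5-N3 at 1.88 Å (0.48).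

Each of the two bonds also has its own midpoint on the path. For the bond to oxygen, C5-O7 reaches half of its change at 59% of the stretch of the path in which the bonds change. For the bond to nitrogen, C5-N3 reaches half of its change at 55% of that stretch. As to the course of the whole event, along the path the bonds change in one stage.

The height of the saddle point is the remaining energetic question. The path itself yields a barrier of 64.9 kcal/mol in electronic energy above the minimum at the reactant end of the path at B3LYP-D3(BJ)/def2-SVP in the gas phase. Single-point energies on the same geometries give a barrier of 63.1 kcal/mol in electronic energy above the minimum at the reactant end of the path at ωB97M-V/def2-TZVP//B3LYP-D3(BJ)/def2-SVP in the gas phase.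

What remains is the product side of the saddle point, where the same two distances from C5 are to be inspected once again. There, at 74% of the stretch of the path in which the bonds change the electronic energy at B3LYP-D3(BJ)/def2-SVP in the gas phase is 56.0 kcal/mol above the minimum at the reactant end of the path, with C5-O7 at 1.62 Å (bond order 0.77), C5-N3 at 2.01 Å (0.23).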